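`CC/[CH:7]=[N+:1](/C)[O-:9].C[C:5](C)=[CH:3]C(F)F`

The ring to keep in view has five atoms: C7, N1, O9, C3 and C5. Here is the reaction as drawn, for my own later reference: `CC/[CH:7]=[N+:1](/C)[O-:9].C[C:5](C)=[CH:3]C(F)F>>CC[C@H:7]1[N:1](C)[O:9][C@@H:3](C(F)F)[C:5]1(C)C`. The step drawn here, read from left to right, is a 1,3-dipolar cycloaddition of a nitrone to an alkene.

Taking the partners one at a time. The nitrone is `CC/[CH:7]=[N+:1](/C)[O-:9]`. C7 carries an ethyl group and one hydrogen and is double-bonded to N1. N1 carries a methyl group and the formal plus charge, and it is bonded to O9, which has the formal minus charge. The alkene is `C[C:5](C)=[CH:3]C(F)F`. C5 carries two methyl groups, C3 carries one hydrogen and the difluoromethyl group, and C5 and C3 are joined by the double bond. The product is `CC[C@H:7]1[N:1](C)[O:9][C@@H:3](C(F)F)[C:5]1(C)C`, a neutral five-membered ring with the atoms in the order C7, N1, O9, C3, C5, and with stereocentres drawn at C7 and C3. In that ring O9 stands between N1 and C3, and C5 stands between C3 and C7.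

Reading across the arrow: two bonds form, C7-C5 and O9-C3. C7-N1 drops to a single bond, and C5-C3 drops to a single bond. N1 and O9 lose their formal charges. The transition state of this path is exo, with the difluoromethyl group as the reference group on the alkene, and the reacting atoms form a ring of five atoms there.

Some conventions before any numbers: unless the sentence names something else, read every energy as electronic energy at B3LYP-D3(BJ)/def2-SVP in the gas phase and every barrier as measured from the complex of the two partners. Also, by bond order is meant the Wiberg bond order in the IAO basis, by charge the IAO charge.

The atoms to watch along the path are C7 and C5, then O9 and C3. The point at 3% of the stretch of the path in which the bonds change has an electronic energy at B3LYP-D3(BJ)/def2-SVP in the gas phase of 8.4 kcal/mol above the complex of the two partners, with 2.74 Å for C7-C5 (bond order 0.05), 2.51 Å for O9-C3 (0.06).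

Where does the transition state lie? The transition state comes at 51% of the stretch of the path in which the bonds change.

How high is it? The climb comes out as a 20.1 kcal/mol barrier at B3LYP-D3(BJ)/def2-SVP in the gas phase, in electronic energy, above the complex of the two partners. Beside it stands a 24.1 kcal/mol barrier at ωB97M-V/def2-TZVP//B3LYP-D3(BJ)/def2-SVP in the gas phase, in electronic energy, above the complex of the two partners.

How far have the bond changes come at that point? Judged by how far the bond changes have come at the transition state, 41% on average (under 40% early, over 60% late), the transition state is central; the per cent of the stretch says where it lies on the way, which is another measure. The path has a single stage.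

Once more to C7 and C5, then O9 and C3. The point at 73% of the stretch of the path in which the bonds change has an electronic energy at B3LYP-D3(BJ)/def2-SVP in the gas phase of 13.1 kcal/mol above the complex of the two partners, with 1.89 Å for C7-C5 (bond order 0.73), 1.87 Å for O9-C3 (0.64). The path goes on beyond the point at 73% of that stretch: the energy there is still 28.9 kcal/mol above the minimum at the product end of the path. The step has a -15.8 kcal/mol reaction energy at B3LYP-D3(BJ)/def2-SVP in the gas phase, in electronic energy, between the minima at the two ends of the path.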